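Read from the structures, the reacting atoms sit in two small molecules, and the step as drawn is `C[C@@H:1](c1ncco1)[OH:3].C/[CH:5]=[N:2]/C>>C[C:1](c1ncco1)=[O:3].C[CH2:5][NH:2]C`. As drawn, from left to right, this step is an uncatalysed transfer of two hydrogens from an alcohol to an imine.

The alcohol is `C[C@H:1]([OH:3])c1ncco1`. Its carbon C1 carries a methyl group, the hydroxyl oxygen O3, the hydrogen H1 and an oxazole ring, joined through the ring carbon that lies between the ring nitrogen and the ring oxygen. The configuration at C1 is drawn as defined. The imine is `C/[CH:5]=[N:2]/C`: C5 bears a methyl group and one hydrogen, and N2 bears a methyl group. H1 passes from C1 to C5: the H1-C1 bond breaks and the H1-C5 bond forms. H3 passes from O3 to N2: the O3-H3 bond breaks and the H3-N2 bond forms. C1-O3 rises to a double bond, and C5-N2 drops to a single bond. The alcohol gives the ketone `C[C:1](=[O:3])c1ncco1`, whose carbonyl carbon C1 bears the methyl group and the oxazole ring and is no stereocentre. The imine gives the amine `C[CH2:5][NH:2]C`, in which N2 carries the former H3, a methyl group and the ethyl group that contains C5.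

A solvent model enters by single points alone, on the geometries optimised in the gas phase; the barriers told here are electronic energies, all at B3LYP-D3(BJ)/def2-SVP; a barrier is counted from the separated molecules. The barrier of this step is 18.4 kcal/mol in the gas phase, 17.4 kcal/mol in a conductor-like polarizable continuum model of acetonitrile; the shift with the change of medium is -1.0 kcal/mol. With 167 steps of this class counted, the same change of medium shifts the barrier by +1.3 kcal/mol in the median, and by +0.6 kcal/mol to +1.9 kcal/mol in eight of ten; this step is one of the counted; it lies below that span. When a further step of the class is taken up, add 1.3 kcal/mol to its barrier in the gas phase to estimate the one in the conductor-like model of acetonitrile, plus or minus 0.7 kcal/mol (so far does the span reach from its median); what the margin covers is the shift's spread among the counted steps, not a model's error; the margin of this class is larger than half of its median shift (0.7 kcal/mol against 1.3 kcal/mol): in eight of ten counted steps the barrier shifts the same way, by +0.6 kcal/mol at one end and +1.9 kcal/mol at the other. On the present step 18.4 kcal/mol plus 1.3 kcal/mol comes out at 19.7 kcal/mol, beside 17.4 kcal/mol computed in the conductor-like model of acetonitrile, so that 2.3 kcal/mol lies between the two, outside the margin; the barrier in the gas phase, left as it is, lies 1.0 kcal/mol from the value computed in the conductor-like model of acetonitrile: nearer than the rule's estimate. This step's gas-phase barrier is better taken from ωB97M-V/def2-TZVP, which on the same geometries gives 29.2 kcal/mol.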